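Notes to self on a ring closure, forecast against calculation. The forecaster could see the two drawn structures, `[H]/[N:7]=[O+]/[C-:2](C)[C:6]#[N:8]` and `C[C:2]1=[C:6]=[N:8][NH:7]O1`, the list of bonds that change, and the level and medium that would be used. It could see no energy, no length and no bond order. As drawn, the open reactant has a formally negative C2 that carries a methyl group and the cyano group C6-N8, and C2 is bonded to a formally positive oxygen whose other neighbour is N7 with its hydrogen. The product is a five-membered ring. No bond is marked as breaking. N7-N8 forms, and that is the ring-closing event.

The reasoning, retold. The forecaster reasoned that the negative charge on C2 spreads into the cyano group, so that N8 would be the nucleophilic end. It reasoned that N7 should be the electrophilic end because it sits next to the cationic oxygen. The closure was expected to pair these two nitrogens and to cancel the charge separation, which should help the barrier. Against this, the forecaster argued that the cumulated unit of C2, C6 and N8 would have to bend strongly inside the ring, and that C6 would have to rehybridize while N8 approaches N7. The forecaster concluded that this cost should push the transition state toward the product side, with the nitrogen-nitrogen distance expected well inside a van der Waals contact but still beyond a single bond. The forecaster judged that the barrier should be set by help from charge neutralization against a costly product that the transition state would look like.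

Now the geometry of the saddle point, where the reacting atoms form a ring of five atoms. The path runs in one stage. The optimised structure has N7-N8 at 1.78 Å at the transition state, to be set beside N7-N8 at 1.29 Å at the product end of the path. On that distance, the blind forecast of 1.95 Å for N7-N8 at the transition state came out 0.17 Å too long.

Next question: how high is the climb? For the conventions, the level is ωB97M-V/def2-TZVP//B3LYP-D3(BJ)/def2-SVP in the gas phase and the energies are given in electronic energy, unless something else is named; a barrier is counted from the minimum at the reactant end of the path. The closure comes with a barrier in electronic energy above the minimum at the reactant end of the path at ωB97M-V/def2-TZVP//B3LYP-D3(BJ)/def2-SVP in the gas phase that comes to 27.9 kcal/mol. The blind forecast of 24.0 kcal/mol for the barrier in electronic energy above the minimum at the reactant end of the path at ωB97M-V/def2-TZVP//B3LYP-D3(BJ)/def2-SVP in the gas phase came out 3.9 kcal/mol too low. The ring itself lies at a reaction energy in electronic energy between the minima at the two ends of the path at ωB97M-V/def2-TZVP//B3LYP-D3(BJ)/def2-SVP in the gas phase that comes to 8.2 kcal/mol.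

Then how far the bonds have come. A definition to keep: by bond order is meant the Wiberg bond order in the IAO basis, by charge the IAO charge, at B3LYP-D3(BJ)/def2-SVP. The calculation finds an N7-N8 bond order of 0.67 at the transition state, along with a C2-C6 bond order of 1.23 and a C6-N8 bond order of 2.12. Counted as progress, N7-N8 stands at 43% of its change in bond order. Where the saddle point sits on the path: the blind forecast that the transition state would be late does not hold: this is a central transition state.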